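On the ketene `C[C:2](=[C:5]=O)C(C)C`, the terminal carbon C2 bears a methyl group and an isopropyl group and is double-bonded to the central carbon C5, which in turn carries the ketene oxygen. On the aldehyde `[O:4]=[CH:9]CC(F)F`, the carbonyl carbon C9 bears a hydrogen and a methylene group, and that methylene is attached to a difluoromethyl group. O4 is the carbonyl oxygen of this partner. The product `CC(C)[C@:2]1(C)[C:5](=O)[O:4][C@H:9]1CC(F)F` is a four-membered lactone. Its ring requires that C2-C9 forms and C5-O4 forms, while C2-C5 drops to a single bond and C9-O4 drops to a single bond.

From these structures the forecaster reasoned that the central carbon C5 would be strongly electrophilic. It reasoned that the aldehyde oxygen O4 should swing in over this exposed carbon. The two alkyl groups on C2 were expected to hold that end back. The forecaster concluded that C5-O4 would change before C2-C9. Both changes should belong to a single passage with one transition state and no intermediate. The forecaster reasoned that two pi bonds would become two sigma bonds in a strongly exothermic reaction, and it concluded that the transition state would be central. For the height of the barrier, the forecaster reasoned that uncatalysed additions of this type would be slow and that the alkyl groups and the electron-poor aldehyde would partly offset each other.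

How far has each change come at the top of the climb, and how high is that top? Two conventions apply to all that comes next. Throughout, unless something else is named, an energy here is an electronic energy at B3LYP-D3(BJ)/def2-SVP in the gas phase, and a barrier is counted from the complex of the two partners. For the bonds, the charges are IAO charges and the bond orders are of Wiberg's kind, in the IAO basis.

The distances across the two forming bonds are what to look at on the climb, and at 24% of the stretch of the path in which the bonds change the electronic energy at B3LYP-D3(BJ)/def2-SVP in the gas phase is 23.5 kcal/mol above the complex of the two partners, with C2-C9 at 2.29 Å (bond order 0.21), C5-O4 at 2.15 Å (0.15). The next place to look is the summit itself, where the transition state comes at 35% of the stretch of the path in which the bonds change. The calculation places this summit at a barrier of 26.3 kcal/mol in electronic energy above the complex of the two partners at B3LYP-D3(BJ)/def2-SVP in the gas phase, and beside it stands a barrier of 28.2 kcal/mol in electronic energy above the complex of the two partners at ωB97M-V/def2-TZVP//B3LYP-D3(BJ)/def2-SVP in the gas phase. On the height of the summit, the blind forecast of 30.0 kcal/mol for the barrier in electronic energy above the complex of the two partners at B3LYP-D3(BJ)/def2-SVP in the gas phase lies 3.7 kcal/mol over the calculated value. The blind forecast that the transition state would be central does not hold: judged by how far the bond changes have come, the transition state is early. Over the whole course of the reaction, the forecast that the path would run in one stage holds: the path runs in one stage.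

How do the two new bonds compare along the path? In the calculation, C2-C9 reaches half of its change at 42% of the stretch of the path in which the bonds change, and C5-O4 reaches half of its change at 46% of that stretch. As to their sequence, the blind forecast that C5-O4 would change before C2-C9 along the path stays open: the calculation does not settle it. Finally, the same two bonds can be read at the product end of the stretch, where at 98% of the stretch of the path in which the bonds change the electronic energy at B3LYP-D3(BJ)/def2-SVP in the gas phase is 13.6 kcal/mol below the complex of the two partners, with C2-C9 at 1.59 Å (bond order 0.92), C5-O4 at 1.39 Å (0.98).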